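The forecaster thought of the nitro group at once on seeing the structures. I write the step down as drawn: `CC(=O)[C:6]#[N+:4][N-:9]C.C/[CH:1]=[CH:3]/[N+](=O)[O-]>>CC(=O)[C:6]1=[N:4][N:9](C)[C@H:1](C)[C@H:3]1[N+](=O)[O-]`.

As drawn, from left to right, this step is a 1,3-dipolar cycloaddition of a nitrile imine to an alkene.

Partner A is `C[N-:9][N+:4]#[C:6]C(C)=O`, which bears N4, C6 and N9, and partner B is `C/[CH:1]=[CH:3]/[N+](=O)[O-]`, which bears C1 and C3. I read off the groups. Partner A has an acetyl group on C6 and a methyl group on N9, and N4 stands between those two atoms. Partner B has a methyl group on C1 and the nitro group on C3. Two bonds form, C6-C3 and N9-C1. C3-C1 drops to a single bond, and C6-N4 drops from a triple to a double bond. The product holds a five-membered ring. That much is fixed, and I go on to the expectations.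

The forecaster reasoned that the nitro group would make C1, the carbon remote from it, the electrophilic site of the alkene. It judged N9 to be the nucleophilic end of the dipole. It expected N9-C1 to be the favoured pairing. The forecaster reasoned that a smaller nitrogen should give a shorter forming bond to carbon. It guessed a length for each forming bond on those grounds of pairing and size.

Then the barrier. The forecaster argued that the acetyl group would pull density out of the dipole and make it a poorer nucleophile. It reasoned that two electron-poor partners would be a mildly mismatched pair, and it expected that to raise the barrier. The forecaster thought a nitrile imine would be a very reactive dipole with little distortion cost. It weighed the two effects and guessed a figure.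

One question remained, the look of the transition state. The forecaster expected both forming distances to be long next to the final single bonds. It pictured the reactants as slightly distorted there. The forecaster concluded that the transition state should be early.

Now I open the calculation. I fix the convention for energies: unless something else is named, barriers are counted from the separated molecules and given in electronic energy, in the gas phase, at ωB97M-V/def2-TZVP//B3LYP-D3(BJ)/def2-SVP. Bond orders are Wiberg bond orders in the IAO basis and charges are IAO charges, at B3LYP-D3(BJ)/def2-SVP.

I start with the saddle point itself. It carries a single imaginary frequency of 296i cm-1. The path runs in one stage, and along the path N9-C1 and C6-C3 change together.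

Now the balance of the whole step. I write down a reaction energy of -70.6 kcal/mol in electronic energy between the separate, relaxed molecules of the two sides at ωB97M-V/def2-TZVP//B3LYP-D3(BJ)/def2-SVP in the gas phase.

Then the height of the saddle point. The calculation gives a 3.4 kcal/mol barrier in electronic energy above the separated molecules at ωB97M-V/def2-TZVP//B3LYP-D3(BJ)/def2-SVP in the gas phase. The blind forecast of 11.0 kcal/mol for the barrier in electronic energy above the separated molecules at ωB97M-V/def2-TZVP//B3LYP-D3(BJ)/def2-SVP in the gas phase turned out 7.6 kcal/mol too high.

What goes into that height? I take the shape change of each partner. The electronic distortion energy of partner B at B3LYP-D3(BJ)/def2-SVP in the gas phase, 4.9 kcal/mol, is smaller than that of partner A, 11.6 kcal/mol. Between the distorted partners stands an electronic interaction energy of -18.5 kcal/mol between the two distorted partners at the transition state at B3LYP-D3(BJ)/def2-SVP in the gas phase.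

I look at the frontier orbitals too. The gap from the HOMO of partner A to the LUMO of partner B at B3LYP-D3(BJ)/def2-SVP, 4.1 eV, is smaller than the gap from the HOMO of partner B to the LUMO of partner A at B3LYP-D3(BJ)/def2-SVP, 6.4 eV. Charge moves at the saddle point: partner A has given up 0.12 e of charge at the transition state, and partner B has taken up 0.12 e of charge at the transition state.

Now the geometry, one contact at a time. I begin with the carbon-carbon contact. The optimised structure has a C6-C3 distance of 2.42 Å at the transition state. The forecast of 2.35 Å for C6-C3 turned out 0.07 Å too short, which counts as a hit.

I turn to the carbon-nitrogen contact. Here the computed structure has an N9-C1 distance of 2.24 Å. The forecast of 2.20 Å for N9-C1 turned out 0.04 Å too short, which counts as a hit.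

For scale I write down the ring as it stands in the end, with a C6-C3 distance of 1.52 Å at the product end of the path and an N9-C1 distance of 1.47 Å.

Lengths are settled, so I go to bond orders. At the saddle point I find C6-C3 with a bond order of 0.19 at the transition state and N9-C1 with a bond order of 0.26. Beside them stand C6-N4 with a bond order of 2.06 and C3-C1 with a bond order of 1.57. The motion over the saddle point comes next: of the stretching of the two forming bonds in the imaginary mode, C6-C3 makes up 56%. The computed path has a synchronicity of 0.85 at the transition state.

One last measure of progress remains. C6-C3 has covered 19% of the way to its product bond order at the transition state, and N9-C1 has covered 26% of the way to its product bond order. The two forming bonds have made 23% of their change in bond order on average.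

As for the look of the transition state, the blind forecast that the transition state would be early holds: the transition state is early.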